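Which bonds have to be made and broken in `C[N+:6](C)([C@@H:9](C1CCC1)[CH:7]=[CH2:4])[O-:1]>>C[N:6](C)[O:1][CH2:4]/[CH:7]=[CH:9]/C1CCC1`? C4-O1 forms and C9-N6 breaks. The step drawn here, read from left to right, is a [2,3]-Meisenheimer rearrangement of an allylic amine oxide. What is the molecule on the left? It is an amine oxide: N6 carries a formal positive charge, two methyl groups, O1 with a formal negative charge, and C9. What sits on C9? A hydrogen, a cyclobutyl ring and C7, and C9 is a stereocentre as drawn. C7 is doubly bonded to C4, a terminal methylene end. And the molecule on the right? N6 is now a neutral nitrogen, bonded to the two methyl groups and O1, and the formal charges are gone. C4 now carries O1 and C7. C4-C7 drops to a single bond. C7-C9 rises to a double bond, drawn E, with C4 and the cyclobutyl ring on opposite sides. C9 is no stereocentre in this product. Every barrier is taken from the reactant at its lowest located minimum; the structures are the gas-phase ones throughout, and a solvent model is laid on them in single-point calculations; barriers are told in electronic energy, at B3LYP-D3(BJ)/def2-SVP. This step has a barrier of 14.5 kcal/mol in a conductor-like polarizable continuum model of acetonitrile and one of 13.1 kcal/mol in the SMD (solvation model based on density) continuum model of acetonitrile: the change of model shifts the barrier by -1.4 kcal/mol. Taking the 43 counted steps of the class together, the median of the shifts is -1.0 kcal/mol, and -1.5 kcal/mol to -0.8 kcal/mol is the span of eight in ten; this step belongs to those counted and lies within that span. Should a further step of the class come up, to get the barrier in the SMD model of acetonitrile, take 1.0 kcal/mol off the one in the conductor-like model of acetonitrile, the margin being 0.5 kcal/mol (so far does the span reach from its median); the margin is as wide as the shift scatters in the class and says nothing of a model's accuracy. Worked through for this step, 14.5 kcal/mol less 1.0 kcal/mol equals 13.5 kcal/mol, while the SMD model of acetonitrile gives 13.1 kcal/mol; the two lie 0.4 kcal/mol apart, inside the margin; with nothing taken off the gap would be 1.4 kcal/mol. On the same geometries the more reliable ωB97M-V/def2-TZVP puts this step's gas-phase barrier 10.7 kcal/mol higher than B3LYP-D3(BJ)/def2-SVP does.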